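The bonds to be made and broken are named by atom labels on the drawn reaction, `C[N-:8][N+:6]#[C:9]C(F)(F)F.CO/[CH:3]=[CH:5]/C>>CO[C@@H:3]1[C:9](C(F)(F)F)=[N:6][N:8](C)[C@H:5]1C`. As drawn, from left to right, this step is a 1,3-dipolar cycloaddition of a nitrile imine to an alkene. One reactant, `C[N-:8][N+:6]#[C:9]C(F)(F)F`, has at its core a chain of three atoms: C9, N6 and N8. N8 carries a methyl group and a formal negative charge. N6 carries a formal positive charge and bears no group of its own. C9 is tied to N6 by a triple bond and carries the trifluoromethyl group. The other reactant, `CO/[CH:3]=[CH:5]/C`, is an open-chain alkene with the C3-C5 double bond at its centre. C3 bears a methoxy group, attached through oxygen, and one hydrogen; C5 bears a methyl group and one hydrogen. The methoxy and methyl groups are drawn trans across this double bond. Two bonds form, each joining one end of the chain to one alkene carbon. C9-C3 forms between the carbon end and the methoxy-bearing carbon. N8-C5 forms between the nitrogen end and the methyl-bearing carbon. No bond is drawn as broken. C3-C5 drops to a single bond. C9-N6, a triple bond as drawn in the reactant, is a double bond in the product. N8-N6 is drawn as a single bond on each side of the arrow. The product, `CO[C@@H:3]1[C:9](C(F)(F)F)=[N:6][N:8](C)[C@H:5]1C`, holds a new five-membered ring, closed by C9-C3 and N8-C5. N6 and N8 now carry no formal charge, and C3 and C5 are now drawn as stereocentres, each with one hydrogen. Counted from the separated molecules; in this class two molecules meet at the saddle point; all at B3LYP-D3(BJ)/def2-SVP, geometries and harmonic frequencies too, as ideal gases at 298.15 K and 1 atm each. Added here are the changes in zero-point energy and thermal enthalpy and the entropy term, which is minus the temperature times the change in entropy. 3.6 kcal/mol in electronic energy, 17.1 kcal/mol in free energy: a correction of +13.5 kcal/mol. Two molecules become one unit at the saddle point, so free motion turns into vibration: the entropy term alone comes to +13.4 kcal/mol. 176 reactions of the class are counted: their median correction is +13.2 kcal/mol, and four of five run from +12.5 kcal/mol to +14.3 kcal/mol; here it lies inside that range. For a further reaction of the class: its electronic barrier plus 13.2 kcal/mol, margin 1.1 kcal/mol: enough in at least four of five counted reactions. Here: 3.6 kcal/mol plus 13.2 kcal/mol makes 16.8 kcal/mol, against 17.1 kcal/mol computed: 0.3 kcal/mol apart, inside the margin.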